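`[H]/N=C(C)\[CH:9]=[CH:5]/[O:6][C:2](=O)O`

Bonded to C9 stands an imine carbon, and bonded to C5 stands O6 of a carbonate group, in the step drawn as `[H]/N=C(C)\[CH:9]=[CH:5]/[O:6][C:2](=O)O>>[H]/N=C(/C)[CH:9]([C:2](=O)O)[CH:5]=[O:6]`. The steps of one class all share one pattern of changing bonds between the same elements; in this step a carbon-carbon bond forms, a carbon-oxygen bond breaks, a carbon-oxygen single bond becomes a double bond and a carbon-carbon double bond becomes a single bond; the members are steps that start from one molecule, taken from a public data set and computed anew. Membership goes by the changing bonds and by which of them share an atom, not by what else the molecule bears; the largest member has 10 non-hydrogen atoms. The reactant is an open-chain molecule of nine non-hydrogen atoms, with no ring as drawn. Its imine carbon bears a methyl group, a nitrogen that carries one hydrogen, and C9. C9 carries one hydrogen and is doubly bonded to C5, which also carries one hydrogen and is singly bonded to O6. O6 bridges C5 and C2, the carbonate carbon, and C2 bears a carbonyl oxygen and a hydroxyl group besides. Four atoms react: the two alkene carbons, the bridging oxygen and the carbonate carbon. C2-O6 breaks and C2-C9 forms, a new carbon-carbon bond. C5-O6 rises to a double bond, and C5-C9 drops to a single bond. At the saddle point, C2, O6, C5 and C9 form a ring of four atoms. In the product, C9 bears one hydrogen, the imine carbon, a carboxylic acid group through C2, and a formyl group made up of C5 and O6. B3LYP-D3(BJ)/def2-SVP for energies, geometries and harmonic frequencies alike, an ideal gas at 298.15 K and 1 atm; in this class one molecule passes through the saddle point, and barriers count from the minimum at the reactant end of the path. Zero-point energy, thermal enthalpy and entropy all change on the way up; the first two changes, and minus the temperature times the third, make the electronic barrier a free energy of activation. This step's barrier goes from 63.0 kcal/mol in electronic energy to 61.4 kcal/mol in free energy: by -1.6 kcal/mol. Four in five of 79 counted steps of the class show a correction from -3.5 kcal/mol to -0.3 kcal/mol, median -1.8 kcal/mol; this step's correction lies inside that range. For a further step of the class: its electronic barrier less 1.8 kcal/mol, margin 1.7 kcal/mol: enough in at least four of five counted steps. 63.0 kcal/mol less 1.8 kcal/mol leaves 61.2 kcal/mol; computed: 61.4 kcal/mol; the gap, 0.2 kcal/mol, lies inside the margin.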